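Which bonds have to be made and broken in `Clc1ccc(/[C:5](=[CH:8]/[CH:2]=[CH2:6])[CH:9]=[CH2:1])cc1>>Clc1ccc([C:5]2=[CH:9][CH2:1][CH2:6][CH:2]=[CH:8]2)cc1`, and what barrier does this step have in two kinds of calculation?

The step drawn here, read from left to right, is a 6 pi electrocyclic ring closure.

Let us take the bonds one at a time. The one bond to make joins the two ends of the chain: C6-C1 forms. No bond on the list is cut apart. The other five bonds all lie within the chain and change their order. C6-C2, C8-C5 and C9-C1 are the three double bonds of the reactant, and each drops to a single bond. C2-C8 and C5-C9 are its two single bonds within the chain, and each rises to a double bond.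

Now look at what carries those bonds. The reactant, `[CH2:6]=[CH:2]/[CH:8]=[C:5](\[CH:9]=[CH2:1])c1ccc(Cl)cc1`, is an open chain of six carbons, running C6, C2, C8, C5, C9, C1, in which double and single bonds alternate. C6 and C1 are methylene ends with two hydrogens each. C2, C8 and C9 bear one hydrogen apiece. C5 bears no hydrogen; its substituent is a para-chlorophenyl group, attached through the ring carbon opposite the chlorine. A vinyl arm stands on each end of C8-C5, and the drawing puts C2 and C9 cis across that double bond.

What is new in the product, `Clc1ccc([C:5]2=[CH:9][CH2:1][CH2:6][CH:2]=[CH:8]2)cc1`, is a six-membered carbocycle closed by C6-C1. C6 and C1 are now ring methylene carbons, the two ring double bonds are C2-C8 and C5-C9, and the para-chlorophenyl group stays on C5.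

The geometries come from B3LYP-D3(BJ)/def2-SVP; the barriers, electronic energies in the gas phase, count from the reactant at its lowest located minimum.

This step's barrier is 26.7 kcal/mol at B3LYP-D3(BJ)/def2-SVP and 27.6 kcal/mol at B3LYP-D3(BJ)/def2-TZVP: it moves by +0.9 kcal/mol.

For that change the class's median is +0.6 kcal/mol over 171 steps computed alike; eight of ten lie between +0.1 kcal/mol and +1.0 kcal/mol; this step lies inside that span.

A next step of this class computed alike: its barrier at B3LYP-D3(BJ)/def2-SVP plus the class's median, give or take 0.5 kcal/mol, is what to expect at B3LYP-D3(BJ)/def2-TZVP: it held in eight of ten or more of these steps.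

Held against this step: the sum, 27.3 kcal/mol, lies 0.3 kcal/mol from the barrier at B3LYP-D3(BJ)/def2-TZVP, 27.6 kcal/mol: inside the allowance.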